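This case begins with a forecast made from the drawing alone. The forecaster could see the two reacting molecules, how their atoms are joined, which bonds change and what was being asked of it; it could see no length, no charge and no energy from the calculation. The reaction as drawn is `CC[N+:7](=[CH2:6])[O-:8].CCC/[CH:1]=[CH:2]\C>>CCC[C@@H:1]1[CH2:6][N:7](CC)[O:8][C@@H:2]1C`. The step drawn here, read from left to right, is a 1,3-dipolar cycloaddition of a nitrone to an alkene. Partner A is `[CH2:6]=[N+:7]([O-:8])CC`, which bears C6, N7 and O8, and partner B is `C/[CH:2]=[CH:1]\CCC`, which bears C1 and C2.

Read from the structures, C6 is a methylene end joined by a double bond to N7, and N7 also carries an ethyl group and O8. The formal positive charge stands on N7 and the formal negative charge on O8. In partner B a double bond joins C1, which carries a propyl group, to C2, which carries a methyl group. Two bonds form, C6-C1 and O8-C2, and these close a five-membered ring of C1, C2, O8, N7 and C6. C6-N7 drops to a single bond, and C1-C2 drops to a single bond. The product is `CCC[C@@H]1CN(CC)O[C@@H]1C`. The transition state considered in this discussion is the exo one.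

The forecaster reasoned that an alkene with only alkyl groups would be strongly polarized at neither end. The forecaster expected both new bonds to form in one concerted step. It argued that carbon-carbon bond formation would be the stronger interaction and that the oxygen end would be more weakly bound. It expected the forming O8-C2 distance to be a little longer than C6-C1. The forecaster pictured a central transition state with pyramidalization at the reacting carbons still partial. The forecaster thought that an internal alkene would make the approach harder than a terminal one would. The forecaster assumed that the complex of the two partners would already have paid for the loss of translation and rotation. It reasoned that tightening into the cyclic transition state would still cost free energy and that the intrinsic electronic barrier would come on top.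

In the calculation, the path runs in one stage, and the saddle point on it has a single imaginary frequency of 382i cm-1. Take the new carbon-carbon contact. The optimised structure has C6-C1 measuring 2.17 Å at the transition state; the forecast of 2.20 Å for C6-C1 turned out 0.03 Å too long, which counts as a hit. The oxygen end of the new ring comes next. The same structure has O8-C2 measuring 2.17 Å. The forecast of 2.30 Å for O8-C2 turned out 0.13 Å too long, which counts as a hit. The path ends in the ring of the product, with C6-C1 measuring 1.54 Å at the product end of the path and O8-C2 measuring 1.45 Å.

How much bonding stands behind these contacts is the next question. Charges are IAO charges and bond orders are Wiberg bond orders in the IAO basis, at B3LYP-D3(BJ)/def2-SVP. The two new contacts show a bond order of 0.39 for C6-C1 at the transition state and a bond order of 0.31 for O8-C2. Alongside stand a bond order of 1.37 for C6-N7, a bond order of 1.51 for C1-C2 and a bond order of 1.22 for N7-O8. On the scale from reactant to product, C6-C1 has made 40% of its change in bond order, and O8-C2 has made 34% of its change in bond order. On average the two forming bonds stand at 37% of their change in bond order, and the calculation assigns a synchronicity of 0.92 at the transition state. C6-C1 makes up 65% of the stretching of the two forming bonds in the imaginary mode, and O8-C2 makes up 35% of the stretching of the two forming bonds in the imaginary mode. On the position of the transition state along the path, the blind forecast that the transition state would be central does not hold: the saddle point is early.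

Charge is the next matter. Between the two molecules, partner A has taken up 0.03 e of charge at the transition state, and partner B has given up 0.03 e of charge at the transition state. Atom by atom, the path leads from -0.27 e on C6 at the reactant end of the path to -0.19 e on C6 at the transition state. At the other terminus of the dipole it leads from -0.51 e on O8 at the reactant end of the path to -0.46 e on O8 at the transition state. On the alkene it leads from -0.16 e on C1 at the reactant end of the path to -0.17 e on C1 at the transition state. The neighbouring carbon goes from -0.13 e on C2 at the reactant end of the path to -0.07 e on C2 at the transition state.

In the energies that come next, unless something else is named, barriers are counted from the complex of the two partners and given in free energy (low modes after Grimme, 1 atm), in the gas phase, at ωB97M-V/def2-TZVP//B3LYP-D3(BJ)/def2-SVP. The frontier levels start with the HOMO of partner A at -6.0 eV at B3LYP-D3(BJ)/def2-SVP and the LUMO of partner A at -0.6 eV at B3LYP-D3(BJ)/def2-SVP. Beside them stand the HOMO of partner B at -6.6 eV at B3LYP-D3(BJ)/def2-SVP and the LUMO of partner B at 0.6 eV at B3LYP-D3(BJ)/def2-SVP. Of the two pairings, the gap from the HOMO of partner A to the LUMO of partner B at B3LYP-D3(BJ)/def2-SVP, 6.7 eV, is larger than the gap from the HOMO of partner B to the LUMO of partner A at B3LYP-D3(BJ)/def2-SVP, 6.0 eV. Reaching the saddle point costs each partner a distortion, and the electronic distortion energy of partner B at B3LYP-D3(BJ)/def2-SVP in the gas phase, 8.7 kcal/mol, is smaller than that of partner A, 15.9 kcal/mol. Against that stands an electronic interaction energy of -15.9 kcal/mol between the two distorted partners at the transition state at B3LYP-D3(BJ)/def2-SVP in the gas phase. The 15.9 kcal/mol of electronic energy to distort partner A, the 8.7 kcal/mol of electronic energy to distort partner B and the electronic interaction energy of -15.9 kcal/mol between them add up to the barrier of 8.7 kcal/mol in electronic energy above the separated molecules at B3LYP-D3(BJ)/def2-SVP in the gas phase. Past the saddle point lies the product, with a -24.1 kcal/mol reaction energy at ωB97M-V/def2-TZVP//B3LYP-D3(BJ)/def2-SVP in the gas phase, in free energy (low modes after Grimme, 1 atm), between the minima at the two ends of the path. For the climb itself the calculation arrives at a barrier of 19.3 kcal/mol at ωB97M-V/def2-TZVP//B3LYP-D3(BJ)/def2-SVP in the gas phase, in free energy (low modes after Grimme, 1 atm), above the complex of the two partners. The blind forecast of 25.0 kcal/mol for the barrier in free energy (low modes after Grimme, 1 atm) above the complex of the two partners at ωB97M-V/def2-TZVP//B3LYP-D3(BJ)/def2-SVP in the gas phase turned out 5.7 kcal/mol too high.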